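I start with the drawing: `[CH:9]#[N+:1][CH2-:8].C[C:3](C)=[CH:7]CC#N>>C[C:3]1(C)[CH2:8][N:1]=[CH:9][C@H:7]1CC#N`. C8 is a methylene end with a formal negative charge, bonded to N1, which carries the formal positive charge. C9 is the other neighbour of N1, a carbon with one hydrogen, joined to N1 by a triple bond. On the alkene side, C3 carries two methyl groups. C7 carries one hydrogen and a methylene group that leads on to the cyano group. A double bond joins C3 and C7.

So what must happen? C9-C7 forms. C8-C3 forms in the same step. C7-C3 drops to a single bond, and N1-C9 drops from a triple to a double bond. The ring of the drawn product has five atoms: C3, C8, N1, C9 and C7.

The step drawn here, read from left to right, is a 1,3-dipolar cycloaddition of a nitrile ylide to an alkene.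

I fix the structures now. The saddle point and the minima on both sides were optimised at B3LYP-D3(BJ)/def2-SVP, and every other level here is a single point on those geometries. Two questions stay open. How high is the barrier at that level? What do the other levels give for the same structures?

The setting, unless another is named: electronic energy, B3LYP-D3(BJ)/def2-SVP, the gas phase, with a barrier measured from the separated molecules. For the saddle point, the calculation has a barrier that comes to 6.1 kcal/mol above the separated molecules, in electronic energy at B3LYP-D3(BJ)/def2-SVP in the gas phase. I keep the structures and move on to the single points. The first of them returns a barrier that comes to 15.6 kcal/mol above the separated molecules, in electronic energy at B3LYP/def2-SVP//B3LYP-D3(BJ)/def2-SVP in the gas phase. The second returns a barrier that comes to 7.0 kcal/mol above the separated molecules, in electronic energy at M06-2X/6-311+G(d,p)//B3LYP-D3(BJ)/def2-SVP in the gas phase.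

Now the two ends of the step, taken in the same order. The relaxed minima yield a reaction energy of -67.7 kcal/mol between the separate, relaxed molecules of the two sides, in electronic energy at B3LYP-D3(BJ)/def2-SVP in the gas phase. The first single point brings a reaction energy of -58.5 kcal/mol between the separate, relaxed molecules of the two sides, in electronic energy at B3LYP/def2-SVP//B3LYP-D3(BJ)/def2-SVP in the gas phase. The second brings a reaction energy of -74.1 kcal/mol between the separate, relaxed molecules of the two sides, in electronic energy at M06-2X/6-311+G(d,p)//B3LYP-D3(BJ)/def2-SVP in the gas phase.

I go back to the barrier and take the shifts one at a time. The dispersion term comes up for the first of them. At B3LYP-D3(BJ)/def2-SVP, in electronic energy, the D3(BJ) dispersion term lowers the barrier, counted from the separated molecules, by 9.5 kcal/mol. One level remains. With B3LYP-D3(BJ)/def2-SVP as the reference, M06-2X/6-311+G(d,p)//B3LYP-D3(BJ)/def2-SVP moves the barrier, counted from the separated molecules, by no more than 0.9 kcal/mol, in electronic energy in the gas phase: the two values count as about the same.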